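The forecaster could see the structures, the bonds that change, the level and the medium. It could see no number of the calculation. I start where it started, with the drawing: `FC(F)(F)[C@@H:1]([CH:2]=[CH2:5])[C@@H:9](C(F)(F)F)[CH:7]=[CH2:3]>>FC(F)(F)/[CH:1]=[CH:2]\[CH2:5][CH2:3]/[CH:7]=[CH:9]\C(F)(F)F`.

I read the labels. C1 and C9 are bonded to each other, and each carries a trifluoromethyl group. C1 also carries the double bond C2-C5. C9 also carries the double bond C7-C3. C5 and C3 are the two methylene ends. C1-C9 breaks, and the new bond C5-C3 forms. C2-C1 rises to a double bond, and so does C9-C7. C5-C2 drops to a single bond, and C7-C3 drops to a single bond. In the product each trifluoromethyl group sits on an alkene carbon. The step drawn here, read from left to right, is a Cope rearrangement.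

Now the forecaster's reasoning, before any number. It reasoned that the two trifluoromethyl groups would pull electron density out of C1-C9 and leave that bond weak. The forecaster expected the breaking distance to come out a little longer than the forming distance. It expected the cis alkenes of the product to cost some energy in the chair and to push the barrier up. It reasoned that the weak C1-C9 would pay back part of that cost. The forecaster judged that these two effects would set the barrier. It reasoned that breaking and forming would stay coupled in the ring, and that the saddle point should lie midway.

I turn to the calculation. Its saddle point carries a single imaginary frequency of 452i cm-1, and along the path the bonds change in one stage. Of the stretching of the two forming and breaking bonds in the imaginary mode, C5-C3 makes up 56%. At the saddle point the six atoms of the ring lie roughly as in the chair form of cyclohexane.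

I take the breaking bond next. The path opens with a C1-C9 distance of 1.57 Å at the reactant end of the path. The saddle point has a C1-C9 distance of 2.12 Å at the transition state. The forecast of 2.15 Å for C1-C9 turned out 0.03 Å too long, which counts as a hit.

For the new bond I go to the other end and find a C5-C3 distance of 1.56 Å at the product end of the path. Back at the saddle point stands a C5-C3 distance of 2.08 Å at the transition state. The forecast of 2.05 Å for C5-C3 turned out 0.03 Å too short, which counts as a hit. Side by side, C1-C9 at the transition state, 2.12 Å, is longer than C5-C3, 2.08 Å.

Distances are one measure. Bond orders are the next. The bond orders are of Wiberg's kind, in the IAO basis and the charges are IAO charges, at B3LYP-D3(BJ)/def2-SVP. The two bonds in question stand at a bond order of 0.46 for C5-C3 at the transition state and a bond order of 0.43 for C1-C9. In the rest of the ring I read a bond order of 1.40 for C2-C1 and a bond order of 1.40 for C9-C7. The remaining pair has a bond order of 1.45 for C5-C2 and a bond order of 1.45 for C7-C3.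

How far has each bond come? C5-C3 stands at 47% of its change in bond order, and C1-C9 stands at 54% of its change in bond order. On average the two forming and breaking bonds stand at 51% of their change in bond order. The blind forecast that the transition state would be central holds: the saddle point is central.

Last comes the energy. What follows is electronic energy at ωB97M-V/def2-TZVP on geometries from B3LYP-D3(BJ)/def2-SVP in the gas phase, with each barrier counted from the reactant at its lowest located minimum, wherever nothing else is named. Between the two ends I get a reaction energy of 2.0 kcal/mol in electronic energy between the reactant and the product, each at its lowest located minimum at ωB97M-V/def2-TZVP//B3LYP-D3(BJ)/def2-SVP in the gas phase. For the climb, one set of structures, the saddle point and the minima on both sides as optimised at B3LYP-D3(BJ)/def2-SVP, gives a barrier in electronic energy above the reactant at its lowest located minimum in the gas phase of 30.7 kcal/mol at B3LYP-D3(BJ)/def2-SVP, 29.6 kcal/mol at B3LYP-D3(BJ)/6-31G(d), 31.5 kcal/mol at B3LYP-D3(BJ)/def2-TZVP, 35.2 kcal/mol at M06-2X/6-311+G(d,p) and 38.2 kcal/mol at ωB97M-V/def2-TZVP. The blind forecast of 32.0 kcal/mol for the barrier in electronic energy above the reactant at its lowest located minimum at ωB97M-V/def2-TZVP//B3LYP-D3(BJ)/def2-SVP in the gas phase turned out 6.2 kcal/mol too low.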